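Look at the bonds that have to change. In `C[c:8]1[cH:13][cH:7][cH:5][c:4]([O:3][CH2:1][CH:12]=[CH2:10])[cH:11]1` the bond O3-C1 breaks, and the bond C5-C10 forms. That is the whole of the making and breaking as drawn: the allyl group leaves the oxygen by one end and takes hold of the ring carbon C5 by the other end. What goes along with it? C4-O3 rises to a double bond. C1-C12 rises to a double bond, and C12-C10 drops to a single bond. The product is `C[C:8]1=[CH:11][C:4](=[O:3])[C@H:5]([CH2:10][CH:12]=[CH2:1])[CH:7]=[CH:13]1`, a ring ketone in which C5 carries a hydrogen and the allyl group.

Which atoms make up the ring of reacting atoms at the saddle point? You can trace them yourself: O3, C1, C12, C10, C5 and C4. In the optimised saddle point this ring has the chair shape. The saddle point and the minima on both sides were optimised at B3LYP-D3(BJ)/def2-SVP, and every other level you meet below is a single point on those structures.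

Now two questions for you. How high is the barrier of this step? And what does the number become when another level is put to the same structures? Before any energy you need the convention: barriers are counted from the reactant at its lowest located minimum; unless something else is named they are given in electronic energy, in the gas phase, at B3LYP-D3(BJ)/def2-SVP.

Take the shifts before the barriers, one level after another. Begin with the two levels that keep the basis set of the optimisation: set against B3LYP-D3(BJ)/def2-SVP, M06-2X/def2-SVP//B3LYP-D3(BJ)/def2-SVP raises the barrier, counted from the reactant at its lowest located minimum, by 9.3 kcal/mol, both in electronic energy in the gas phase. Next in line, set against B3LYP-D3(BJ)/def2-SVP, ωB97X-D/def2-SVP//B3LYP-D3(BJ)/def2-SVP raises the barrier, counted from the reactant at its lowest located minimum, by 7.9 kcal/mol, both in electronic energy in the gas phase. Then comes the level with the other basis set: set against B3LYP-D3(BJ)/def2-SVP, ωB97M-V/def2-TZVP//B3LYP-D3(BJ)/def2-SVP raises the barrier, counted from the reactant at its lowest located minimum, by 5.7 kcal/mol, both in electronic energy in the gas phase.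

What are the barriers themselves? As the starting value the optimisation's own level has a barrier in electronic energy above the reactant at its lowest located minimum at B3LYP-D3(BJ)/def2-SVP in the gas phase that comes to 34.2 kcal/mol. The single point that you met at the head of the shifts yields a barrier in electronic energy above the reactant at its lowest located minimum at M06-2X/def2-SVP//B3LYP-D3(BJ)/def2-SVP in the gas phase that comes to 43.5 kcal/mol. For the next level the calculation gives a barrier in electronic energy above the reactant at its lowest located minimum at ωB97X-D/def2-SVP//B3LYP-D3(BJ)/def2-SVP in the gas phase that comes to 42.0 kcal/mol. The remaining single point comes out with a barrier in electronic energy above the reactant at its lowest located minimum at ωB97M-V/def2-TZVP//B3LYP-D3(BJ)/def2-SVP in the gas phase that comes to 39.9 kcal/mol.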